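`CC(C)[S@:6](=[O:8])[S:9][CH2:7]c1ccc(C(F)(F)F)cc1`

Could you take me through this step, bond by bond, and tell me how high the climb is?

Gladly, and we will take it slowly. Start with the ring of five atoms in which the bonds change: H7, C7, S9, S6 and O8, in that order, with O8 closing the ring back to H7. Here is the step as drawn: `CC(C)[S@:6](=[O:8])[S:9][CH2:7]c1ccc(C(F)(F)F)cc1>>CC(C)[S:6][OH:8].FC(F)(F)c1ccc([CH:7]=[S:9])cc1`.

Read the left side atom by atom. S6 carries the isopropyl group, O8 and S9. S9 links S6 to C7, and C7 bears two hydrogens, H7 among them, along with a benzene ring that has a trifluoromethyl group opposite C7. Now count the molecules on the right: there are two. One holds S6, O8 and H7, and the other holds C7 and S9. The isopropyl group stays on S6, and the benzene ring stays on C7.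

From those two drawings you can name the changes. H7-O8 forms. H7-C7 breaks, and S9-S6 breaks. C7-S9 rises to a double bond, and S6-O8 drops to a single bond.

The step drawn here, read from left to right, is a syn elimination of a thiosulfinate over five centres, giving a thiocarbonyl compound and a sulfenic acid.

Now we can walk along the path, and it needs two conventions. Here the level is B3LYP-D3(BJ)/def2-SVP in the gas phase, energies are told in electronic energy and a barrier is measured from the minimum at the reactant end of the path, save where something else is named. Alongside that, the charges are IAO charges and the bond orders are of Wiberg's kind, in the IAO basis.

Look at H7 with its two neighbours, C7 and O8, and at S9-S6 across the ring. At 1% of the stretch of the path in which the bonds change, the electronic energy at B3LYP-D3(BJ)/def2-SVP in the gas phase is 3.2 kcal/mol above the minimum at the reactant end of the path, with H7-O8 at 1.91 Å (bond order 0.06), H7-C7 at 1.11 Å (0.86), S9-S6 at 2.32 Å (0.69).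

Where does the transition state lie? The transition state comes at 47% of the stretch of the path in which the bonds change. The climb to this saddle point comes to a barrier that comes to 14.2 kcal/mol in electronic energy above the minimum at the reactant end of the path at B3LYP-D3(BJ)/def2-SVP in the gas phase. A second calculation on the same structures gives a barrier that comes to 23.9 kcal/mol in electronic energy above the minimum at the reactant end of the path at ωB97M-V/def2-TZVP//B3LYP-D3(BJ)/def2-SVP in the gas phase.

Do H7-C7 and H7-O8 change together, or one after the other? Along the path H7-C7 and H7-O8 change together.

And at the saddle point itself, which of those two bonds has come further? At the transition state, H7-C7 and H7-O8 are about equally far along.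

What about S9-S6, the bond between the two sulfur atoms: where on the stretch is it half changed? S9-S6 is half changed at 49% of the stretch of the path in which the bonds change.

Beyond the saddle point, take the same three bonds again: H7-O8, H7-C7 and S9-S6. At 99% of the stretch of the path in which the bonds change, the electronic energy at B3LYP-D3(BJ)/def2-SVP in the gas phase is 6.8 kcal/mol above the minimum at the reactant end of the path, with H7-O8 at 0.99 Å (bond order 0.79), H7-C7 at 1.97 Å (0.07), S9-S6 at 2.83 Å (0.19).

For the whole step, the calculation finds a 5.7 kcal/mol reaction energy in electronic energy between the minima at the two ends of the path at B3LYP-D3(BJ)/def2-SVP in the gas phase. A basis as small as def2-SVP describes oxidised sulfur poorly. With the geometries unchanged, a better level, ωB97M-V/def2-TZVP, gives this step a reaction energy of +15.9 kcal/mol.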